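`C/[N:2]=[N+:9](\C)[N-:7]C.C[CH:3]=[CH2:6]`

Two bonds have to be made, N2-C6 and N7-C3, in the reaction `C/[N:2]=[N+:9](\C)[N-:7]C.C[CH:3]=[CH2:6]>>C[N:2]1[N:9](C)[N:7](C)[C@@H:3](C)[CH2:6]1`. Take the partners one at a time and trust only what is drawn. In `C/[N:2]=[N+:9](\C)[N-:7]C` three nitrogens stand in a chain: N2 is doubly bonded to N9, N9 bears the positive charge, N7 bears the negative charge, and each of the three carries a methyl group. In `C[CH:3]=[CH2:6]` the methyl group stands on C3, and C6 is the methylene end. The drawing joins N2 to that methylene end and N7 to the carbon with the methyl group. The drawing also demands more of the partners: N2-N9 drops to a single bond, and C6-C3 drops to a single bond. The product `C[C@H:3]1[CH2:6][N:2](C)[N:9](C)[N:7]1C` holds a five-membered ring of N2, N9, N7, C3 and C6.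

The step drawn here, read from left to right, is a 1,3-dipolar cycloaddition of an azimine to an alkene. The drawing stops there. It shows two new bonds and leaves open how high the path climbs, where its summit lies and how the two bonds share out the journey. Those are questions for the calculation, and its terms come before any of its numbers: barriers are counted from the complex of the two partners; unless something else is named they are given in electronic energy, in the gas phase, at B3LYP-D3(BJ)/def2-SVP. The charges are IAO charges and the bond orders are of Wiberg's kind, in the IAO basis.

How far apart do N2 and C6 stand, and N7 and C3, on the way up? 23% into the stretch of the path in which the bonds change, the electronic energy at B3LYP-D3(BJ)/def2-SVP in the gas phase stands at 16.0 kcal/mol above the complex of the two partners; N2-C6 is 2.38 Å long (bond order 0.14), N7-C3 is 2.45 Å long (0.13). The transition state is endo, and its reacting atoms N2, N9, N7, C3 and C6 form a ring of five atoms.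

Where does the transition state lie? The transition state comes at 50% of the stretch of the path in which the bonds change. And how high is it? The calculation gives a barrier in electronic energy above the complex of the two partners at B3LYP-D3(BJ)/def2-SVP in the gas phase that comes to 23.0 kcal/mol. Beside it stands a barrier in electronic energy above the complex of the two partners at ωB97M-V/def2-TZVP//B3LYP-D3(BJ)/def2-SVP in the gas phase that comes to 25.5 kcal/mol.

Now the sceptic's main point: does one of the two bonds run on alone, or do N2-C6 and N7-C3 change together? Along the path N2-C6 and N7-C3 change together. That claim deserves a check at the summit itself: which of the two has come further there? At the transition state, N2-C6 and N7-C3 are about equally far along. One more test, bond by bond: where does each reach its midpoint? N2-C6 is half changed at 55% of the stretch of the path in which the bonds change, and N7-C3 is half changed at 56% of that stretch. Along the path the bonds change in one stage.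

And what do N2-C6 and N7-C3 look like when the stretch closes? 100% into the stretch of the path in which the bonds change, the electronic energy at B3LYP-D3(BJ)/def2-SVP in the gas phase stands at 11.8 kcal/mol below the complex of the two partners; N2-C6 is 1.56 Å long (bond order 0.95), N7-C3 is 1.60 Å long (0.92). At 100% of that stretch the path is not yet at its end: the energy there lies 9.9 kcal/mol above the minimum at the product end of the path. In the calculation, the step carries a -21.7 kcal/mol reaction energy in electronic energy between the minima at the two ends of the path at B3LYP-D3(BJ)/def2-SVP in the gas phase.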